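Which bonds have to be made and broken in `c1cc([C@@H:2]2[C@@H:11]3[CH:7]=[CH:4][C@@H:3]([CH:1]=[CH:5]3)[CH2:6]2)co1>>[cH:4]1[cH:7][cH:11][cH:5][cH:1][cH:3]1.c1cc([CH:2]=[CH2:6])co1`? C11-C2 and C3-C6 break, and no new bond forms between atoms that were apart at the start.

Reading the reactant off the drawing, C11 and C3 are the bridgeheads of a bicyclic cage, and three two-carbon bridges join them. One bridge is C7 and C4, drawn as a double bond; the second is C5 and C1, also drawn as a double bond; the third is C2 and C6, saturated. C2 carries the furan ring, attached through its beta carbon, and C6 is a plain methylene. Any two bridges make a six-membered ring with the bridgeheads.

Cut C11-C2 and C3-C6 and the saturated bridge comes away with its furan ring: one molecule in, two out. C2-C6 rises to a double bond, and that fragment leaves as the vinyl compound `[CH2:6]=[CH:2]c1ccoc1`, with the furan ring on C2 and a methylene end at C6. The six carbons C11, C7, C4, C3, C1 and C5 are already a ring in the reactant, and they remain one. C11-C7, C11-C5, C4-C3 and C3-C1, drawn single in the reactant, gain double-bond character, while C7-C4 and C1-C5 give up double-bond character, and the ring comes out as `c1ccccc1`.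

Read from right to left, this is a Diels-Alder reaction: the vinyl group adds across C11 and C3, carbons opposite each other in that ring, so our step is the reverse of it. The two breaking bonds are different as drawn: C11-C2 ends on the carbon that bears the furan ring, and C3-C6 ends on the methylene carbon. The practical question is what the fragmentation of this cage costs.

Energies are electronic, at B3LYP-D3(BJ)/def2-SVP; the barrier is counted from the minimum at the reactant end of the path; each number in a solvent rests on single points at the gas-phase geometries and is set against the gas phase; 0.5 kcal/mol or less counts as about the same.

For this fragmentation the calculation finds a barrier of 25.0 kcal/mol in the gas phase.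

The saddle point stands between the bicyclic cage on one side and the two product molecules on the other.

In acetonitrile the conductor-like model lowers the barrier by 0.7 kcal/mol and SMD lowers it by 0.6 kcal/mol.

In toluene the conductor-like model lowers the barrier by 0.4 kcal/mol and SMD lowers it by 0.1 kcal/mol: both count as about the same as in the gas phase.

Acetonitrile and toluene leave the barrier about where the other does, 0.3 kcal/mol apart, both in the conductor-like model.

Charges are IAO charges.

The labelled atoms are the carbons C11, C7, C4, C3, C1 and C5 of the ring that stays intact and C2 and C6 of the bridge that carries the furan ring; at them C11-C2 and C3-C6 break, C2-C6 rises to a double bond, and the ring bonds change order.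

At the transition state the labelled atoms bear about as much charge, signs aside, as at the reactant end of the path.

Of every 100 steps computed alike whose labelled atoms bear about as much charge, signs aside, at the transition state, acetonitrile in the conductor-like model lowers the barrier in 48, leaves it about the same in 35 and raises it in 17: this step is one of the 48 with the lower barrier; in SMD acetonitrile lowers this step's barrier. On the same geometries the more reliable ωB97M-V/def2-TZVP gives this step a gas-phase barrier of 33.0 kcal/mol.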